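`C[C:7](=O)[O:6]/[CH:2]=[CH:5]\[CH:4]=[N:8]\C1CC1>>C[C:7](=O)[N:8](C1CC1)/[CH:4]=[CH:5]\[CH:2]=[O:6]`

`C[C:7](=O)[O:6]/[CH:2]=[CH:5]\[CH:4]=[N:8]\c1cccc(Cl)c1>>C[C:7](=O)[N:8](c1cccc(Cl)c1)/[CH:4]=[CH:5]\[CH:2]=[O:6]`

Read from left to right, both reactions drawn here are of one class: each is a 1,5-shift of an acyl group from oxygen to nitrogen.

The single change between the two structures is the group on N8: a cyclopropyl group in the cyclopropyl member and a 3-chlorophenyl group in the 3-chlorophenyl member. The rest of the two reactants is identical. In each, an acetyl group is attached through its carbonyl carbon C7 to O6, and O6 is bonded to C2. C2 and C5 share a carbon-carbon double bond, C5 is bonded to C4, and C4 carries a double bond to N8. Each reactant is thus both an enol ester and an imine, with O6, C2, C5, C4 and N8 forming a chain of five atoms. In both reactions, N8-C7 forms and O6-C7 breaks. C4-C5 rises to a double bond, and C2-O6 rises to a double bond. N8-C4 drops to a single bond, and C5-C2 drops to a single bond. The varied group stands directly on N8, an atom that gains a bond, and stays attached there from reactant to product. In the cyclopropyl member, N8 is bonded to one carbon of a three-membered ring. In the 3-chlorophenyl member, N8 is bonded to one carbon of a benzene ring, with the chlorine meta to that carbon. Each product is an amide whose nitrogen N8 bears the acetyl group, the varied group and C4, and its chain ends at C2 in an aldehyde group.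

No structure is optimised anew for the other kind of energy: geometries and harmonic frequencies are those of B3LYP-D3(BJ)/def2-SVP; either member's barrier starts from the reactant at its lowest located minimum; at 1.0 kcal/mol or less a gap counts as too close to call; the level B3LYP-D3(BJ)/def2-SVP and the gas phase apply to every barrier here; a zero-point-corrected energy holds the electronic energy and the zero-point energy of the harmonic vibrations.

In electronic energy, the cyclopropyl member has a barrier of 14.6 kcal/mol and the 3-chlorophenyl member one of 13.4 kcal/mol, a gap of 1.2 kcal/mol with the 3-chlorophenyl member as the lower.

In the zero-point-corrected energy the barrier is 14.7 kcal/mol for the cyclopropyl member and 13.2 kcal/mol for the 3-chlorophenyl member; the 3-chlorophenyl member's is the lower by 1.5 kcal/mol.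

From electronic energy to the zero-point-corrected energy the cyclopropyl member's barrier moves by +0.1 kcal/mol and the 3-chlorophenyl member's by -0.2 kcal/mol; taken as the 3-chlorophenyl member's barrier less the cyclopropyl member's, the gap is -1.2 kcal/mol in electronic energy and -1.5 kcal/mol in the zero-point-corrected energy, a move of 0.3 kcal/mol.

With 171 pairs of 150 reactions of this class counted, the same change of the kind of energy moves a barrier by 0.2 kcal/mol in the median and a pair's gap by 0.1 kcal/mol, sizes without sign; eight of ten gaps move by 0.3 kcal/mol or less; 103 of the pairs have a gap that is called in electronic energy: in the zero-point-corrected energy the order is kept in 99 of these, turned round in none and too close to call in 4; this pair is one of those counted.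

Turning to a further pair of the class, the estimate of the gap in the zero-point-corrected energy is the gap in electronic energy, to within 0.3 kcal/mol in eight cases of ten; a barrier by itself moves by 0.2 kcal/mol in the median, at least twice as far as a gap (0.1 kcal/mol); these numbers leave aside how near the harmonic treatment comes to the truth.

This pair's gap moves by 0.3 kcal/mol, within the allowance of 0.3 kcal/mol; the 3-chlorophenyl member has the lower barrier in electronic energy and in the zero-point-corrected energy alike: the order holds.

How often such an estimate holds was counted on some computed cases of the class; for further cases it may hold less often.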